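Which bonds have to be made and broken in `C[C:3](C)=[O+:7][O-:8].Brc1ccc(CC[SH:6])cc1>>C[C:3](C)([O:7][OH:8])[S:6]CCc1ccc(Br)cc1`, and what is each molecule on the two sides of this step?

As drawn, from left to right, this step is an addition of the S-H bond of a single thiol molecule across a carbonyl oxide, computed in the gas phase.

C3-S6 and O8-H6 have to be made, and S6-H6 has to be broken. The left side holds two molecules. The carbonyl oxide is a chain of three heavy atoms, C3, O7 and O8, with a double bond between C3 and O7. O7 carries a formal positive charge and the terminal atom O8 a formal negative charge. Two methyl groups sit on C3, which bears no hydrogen. The thiol is a bromobenzene with a two-carbon chain on the ring carbon para to the bromine. That chain ends in S6, and H6 is the one hydrogen on S6.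

The right side holds a single molecule that carries no formal charges. The product contains every atom of the two reactants, and no fragment leaves the step. S6 stands on the carbon end of the old three-atom chain, and H6 stands on its oxygen end. C3 has become a saturated carbon with four single bonds, the new one being C3-S6, and C3-O7 drops to a single bond. O8 now ends a hydroperoxide group through the new O8-H6 bond. S6 has lost its hydrogen and is a sulfide sulfur between C3 and the two-carbon chain.

Each reaction energy is the difference between the separate, relaxed molecules of the two sides: what the product side has, less what the reactant side has; the class is one in which two molecules become one; geometries, harmonic frequencies and energies are all computed at B3LYP-D3(BJ)/def2-SVP in the gas phase; 298.15 K, every species an ideal gas at 1 atm; the entropy term means minus the temperature times the entropy of the product side less that of the reactant side, so lost entropy shows as a plus.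

A correction of +16.6 kcal/mol leads from this step's reaction energy of -40.4 kcal/mol in electronic energy to -23.8 kcal/mol in free energy.

+12.8 kcal/mol is the entropy term by itself: two freely moving molecules have become one, which trades translation and rotation for vibration; zero-point energy and thermal enthalpy make up the other +3.8 kcal/mol of the correction.

Taking every class together, over 30,148 computed steps in which two molecules become one, none larger than 28 non-hydrogen atoms, the median correction is +18.1 kcal/mol, four in five from +16.0 kcal/mol to +19.8 kcal/mol; a step of an unknown class can go by the rule by the count of molecules: add 18.1 kcal/mol to its electronic reaction energy, with a margin of 2.1 kcal/mol. That margin comes from the classes counted, most of them cycloadditions, and does not hold for every class: many steps that join two molecules add only about 15 kcal/mol.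

The 92 steps counted for this class have their median correction at +17.8 kcal/mol, and four in five of the corrections lie between +17.0 kcal/mol and +19.1 kcal/mol; the step told here stands under that range.

The class's rule gives a further step's reaction energy in free energy as its electronic reaction energy plus 17.8 kcal/mol, and its margin is 1.3 kcal/mol (how far that range reaches from its median: at least four in five of the counted steps stay within that margin); the margins told here describe the correction's spread, not the reaction energy's accuracy.

For this step the count of molecules alone leads to -22.3 kcal/mol, the calculation to -23.8 kcal/mol: a gap of 1.5 kcal/mol, inside the count's margin of 2.1 kcal/mol.

By the class's rule the estimate is -40.4 kcal/mol plus 17.8 kcal/mol, or -22.6 kcal/mol: a gap of 1.2 kcal/mol to the computed -23.8 kcal/mol, inside that rule's margin of 1.3 kcal/mol; here the class's rule comes nearer; a step beyond the end of the class's range that lies nearer the median can still lie inside the class's margin, which is that range's longer side.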